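I start with what is drawn. The dipole is `[CH:1]#[N+:3][NH-:5]`, three heavy atoms in a row: C1 carries one hydrogen, N3 the formal positive charge, N5 one hydrogen and the formal negative charge. The alkene partner is `[CH2:9]=[C:7](C)C=O`. C7 bears a methyl group and a formyl group. C9 is a plain methylene end. The product is `C[C@:7]1(C=O)[CH:1]=[N:3][NH:5][CH2:9]1`, a ring of five atoms as drawn. C1-C7 forms and N5-C9 forms. C1-N3 drops to a double bond and C7-C9 drops to a single bond. C7 ends up with four carbon neighbours.

Before any energy, I note how a blind forecaster went at it. The forecaster reasoned that the nitrogen end of the dipole would attack the methylene end of the alkene, and it reasoned that this pairing should be acceptable. It expected the making of a quaternary centre to cost something at the saddle point. The forecaster judged that the dipole should be very reactive and cheap to distort, so it expected the barrier to stay moderate. For the reaction energy, the forecaster argued that trading two pi bonds for two sigma bonds should release much energy, and it thought that lost conjugation would take a bit back.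

Now I need a convention: what follows is electronic energy at ωB97M-V/def2-TZVP on geometries from B3LYP-D3(BJ)/def2-SVP in the gas phase wherever nothing else is named, with each barrier counted from the separated molecules. For this saddle point I take a barrier in electronic energy above the separated molecules at ωB97M-V/def2-TZVP//B3LYP-D3(BJ)/def2-SVP in the gas phase that comes to 5.9 kcal/mol. On the height of the climb, the blind forecast of 12.0 kcal/mol for the barrier in electronic energy above the separated molecules at ωB97M-V/def2-TZVP//B3LYP-D3(BJ)/def2-SVP in the gas phase lies 6.1 kcal/mol over the calculated value. The blind forecast of -52.0 kcal/mol for the reaction energy in electronic energy between the separate, relaxed molecules of the two sides at ωB97M-V/def2-TZVP//B3LYP-D3(BJ)/def2-SVP in the gas phase lies 10.3 kcal/mol over the calculated value.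

That was one kind of energy. I move on step by step. With vibrations in their ground state, going from electronic energy to electronic energy with zero-point energy at B3LYP-D3(BJ)/def2-SVP in the gas phase raises the barrier, counted from the separated molecules, by 1.4 kcal/mol. Next, going from electronic energy to enthalpy at B3LYP-D3(BJ)/def2-SVP in the gas phase moves the barrier, counted from the separated molecules, by 0.7 kcal/mol, which counts as about the same. The free energy of activation is the difference in Gibbs energy between the saddle point and its reference state, thermal and entropic terms included. In the harmonic treatment I find a barrier in free energy (harmonic, 1 atm) above the separated molecules at ωB97M-V/def2-TZVP//B3LYP-D3(BJ)/def2-SVP in the gas phase that comes to 18.8 kcal/mol. Treating the low modes differently leaves me with a barrier in free energy (low modes after Grimme, 1 atm) above the separated molecules at ωB97M-V/def2-TZVP//B3LYP-D3(BJ)/def2-SVP in the gas phase that comes to 19.0 kcal/mol. Changing the standard state as well, I get a barrier in free energy (low modes after Grimme, 1 M) above the separated molecules at ωB97M-V/def2-TZVP//B3LYP-D3(BJ)/def2-SVP in the gas phase that comes to 17.1 kcal/mol.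

Then the level of theory, geometries fixed: with the saddle point and the minima on both sides kept as optimised at B3LYP-D3(BJ)/def2-SVP, the barrier in electronic energy above the separated molecules in the gas phase comes to 2.7 kcal/mol at B3LYP-D3(BJ)/def2-SVP, 4.9 kcal/mol at B3LYP-D3(BJ)/def2-TZVP, 6.9 kcal/mol at M06-2X/def2-TZVP, 1.8 kcal/mol at PBE0-D3(BJ)/def2-SVP and 5.9 kcal/mol at ωB97M-V/def2-TZVP. Against the geometry's own level, in electronic energy in the gas phase, the change from B3LYP-D3(BJ)/def2-SVP to B3LYP-D3(BJ)/def2-TZVP//B3LYP-D3(BJ)/def2-SVP raises the barrier, counted from the separated molecules, by 2.2 kcal/mol. For the second functional, in electronic energy in the gas phase, the change from B3LYP-D3(BJ)/def2-SVP to M06-2X/def2-TZVP//B3LYP-D3(BJ)/def2-SVP raises the barrier, counted from the separated molecules, by 4.2 kcal/mol. And finally, in electronic energy in the gas phase, the change from B3LYP-D3(BJ)/def2-SVP to PBE0-D3(BJ)/def2-SVP//B3LYP-D3(BJ)/def2-SVP moves the barrier, counted from the separated molecules, by 1.0 kcal/mol, which counts as about the same.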